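`[Rh+2:3]<-1<-2<-3<-4(<-[c]5(C)[c]1(C)[c]2(C)[c]4([c-]35C)C)(<-[n:6]1c(ccc(SCc2cccc(Cl)c2)n1)-c1nccc[cH:1]1)[O:5]C(C(C)(C)C)=[O:2]`

On both sides of the step the pyridazine ring holds the metal through N6, the sulfur keeps its side chain, and the tert-butyl group stays on the carboxyl carbon. The step is drawn here: `[Rh+2:3]<-1<-2<-3<-4(<-[c]5(C)[c]1(C)[c]2(C)[c]4([c-]35C)C)(<-[n:6]1c(ccc(SCc2cccc(Cl)c2)n1)-c1nccc[cH:1]1)[O:5]C(C(C)(C)C)=[O:2]>>[Rh+2:3]<-1<-2<-3<-4<-5([c:1]6cccnc6-c6ccc(n[n:6]56)SCc5cc(Cl)ccc5)(<-[O:5]=C(C(C)(C)C)[OH:2])<-[c]5([c]4([c]1(C)[c-]3([c]52C)C)C)C`. The step is a carbon-hydrogen cleavage at rhodium in which a bound carboxylate takes the hydrogen. In the starting complex Rh3 carries pentamethylcyclopentadienyl and pivalate, and N6 is the third atom on the metal, with a pyridine ring attached to the carbon beside it. Both geometries and energies were produced by OrbMol v2 (a neural network potential). C1 is the pyridine carbon next to the junction between the rings, and it carries H1 at the start. On the far end of the pyridazine, the sulfur sits on the carbon next to the second ring nitrogen, and a methylene links it to a phenyl ring with chlorine at the meta position. As drawn, Rh3-C1 and H1-O2 form, and C1-H1 breaks. A chelate ring now forms through the metal, C1, the junction carbons and N6, while the carboxylate becomes an acid held by O5, with the former H1 on O2.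

The drawing leaves the geometry open. How near does C1 lie to the metal before its bond exists, and where is the hydrogen at the saddle? At the start C1 is within reach of Rh3, a contact that is not drawn. Rh3-C1 moves from 2.63 Å in the first minimum to 2.24 Å in the transition state and to 2.05 Å in the second minimum. C1-H1 passes from 1.10 Å in the first minimum to 1.31 Å at the saddle. At the transition state H1-O2 is 1.35 Å, in the second minimum 0.98 Å, and at the saddle point the angle C1-H1-O2 comes to 162°. What do the remaining contacts of the metal do along the path? Rh3-O5 is 2.04 Å in the first minimum, 2.08 Å in the transition structure and 2.17 Å in the second minimum. Rh3-N6 keeps the value 2.08 Å from start to end, and the angle N6-Rh3-C1 is 77° in the transition state and 78° in the second minimum. The angle O5-Rh3-C1 measures 101° in the transition structure.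

Two questions remain for the energies: how tall is the saddle, and on which side of the start does the step end? OrbMol v2 imitates ωB97M-V/def2-TZVPD; a small network trained at that level on similar steps corrected the electronic energies. The complex is a singly charged cation, treated without a counterion. Values are gas-phase electronic energy, counted from the starting form. The step takes a climb of 5.9 kcal/mol to the saddle point. The path began from a single initial conformer. The barrier starts from the form with one free carboxylate arm, not from the chelate. The step ends 11.5 kcal/mol below its start. The acid complex faces a return barrier of 17.4 kcal/mol. Zero-point energy is not part of the electronic energies, while a hydrogen moves in this step. This is one step of the cycle, from a complex taken as formed.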